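Note to self, start at the reactant end of the path, where every bond is still as drawn on the left: `[OH+]=C([C:9](Cl)=[CH2:7])/[CH:2]=[CH:1]/c1ccccc1>>OC1=[CH:2][C@@H:1](c2ccccc2)[CH2:7][C+:9]1Cl`. The step drawn here, read from left to right, is a Nazarov cyclisation.

Left side, atom by atom. The reactant is a cation, a protonated ketone. Its central carbon carries no label, and it is double-bonded to an oxygen that holds one hydrogen and the formal positive charge. Two arms leave this central carbon, and each arm is an alkene. In one arm, C9 sits directly on the central carbon and is joined to C7 by a double bond. C9 bears a chlorine, and C7 is a methylene end with two hydrogens. In the other arm, C2 sits directly on the central carbon and is joined to C1 by a double bond. C2 bears one hydrogen, and C1 bears one hydrogen and a phenyl group. C7 and C1 are the two outer ends of the chain, which runs C7, C9, central carbon, C2, C1. On the left they share no bond.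

Now what has to change. C7-C1 is the new bond, and it is the one bond that forms. No bond breaks outright. C7-C9 drops to a single bond, and C2-C1 drops to a single bond. Joining the two ends of the chain closes a ring, so the product is a cyclic cation.

Right side. The product holds a five-membered ring made only of carbons. Going round it: the carbon bearing the oxygen, C2, C1, C7, C9, and back to the start. The oxygen is now a hydroxy group, and its ring carbon has a double bond to C2, which still bears its one hydrogen. C1 is now a stereocentre, with its hydrogen and the phenyl group. C7 is a ring methylene between C1 and C9. C9 keeps its chlorine and now carries the formal positive charge, right next to the carbon bearing the hydroxy group. The overall formal charge is plus one on both sides.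

At B3LYP-D3(BJ)/def2-SVP in the gas phase: electronic energies, counted from the minimum at the reactant end of the path; a bond's progress is the share made of its change in Wiberg bond order between the path's two ends. The step has a barrier of 17.7 kcal/mol and a reaction energy of +2.7 kcal/mol. The saddle point has C7-C1 at 2.06 Å (bond order 0.46). There the forming bond has come 46% of its way; in its class, 48 steps computed alike, the median is 43% and eight of ten lie between 32% and 51%: this step lies inside that span. Of these steps the half with a reaction energy of -4.2 kcal/mol or under has its saddle points at a median of 36%, the other half at 48%: in this class the bonds have come less far at the saddle points of the steps with the lower reaction energies; this step is of the half with the higher reaction energies. From class to class: of the 116 classes computed alike, the third whose median reaction energies are the most downhill (-107.7 kcal/mol to -31.9 kcal/mol) has its classes' saddle points at a median of 27%, the middle third 40%, the third at the uphill end (-6.0 kcal/mol to +37.8 kcal/mol) 51%; this step's class, at -4.2 kcal/mol, is of the last third; for related steps textbooks know this direction, the more downhill the earlier the saddle point, as the Hammond postulate. On a next step of this step's class allow for 11 points to either side of the class's median: eight of ten or more of its steps lie within that; less far the lower that next step's reaction energy.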